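`CC(=O)c1ccc([C:4](=O)[O:7]/[CH:5]=[CH:3]\[C:8](C)=[O:1])cc1>>CC(=O)c1ccc([C:4](=O)[O:1]/[C:8](C)=[CH:3]\[CH:5]=[O:7])cc1`

`CC(=O)OC[C:4](=O)[O:7]/[CH:5]=[CH:3]\[C:8](C)=[O:1]>>CC(=O)OC[C:4](=O)[O:1]/[C:8](C)=[CH:3]\[CH:5]=[O:7]`

Each of the two reactions drawn here, read from left to right, is a 1,5-shift of an acyl group between the two oxygens of an enol ester of a 1,3-dicarbonyl compound.

Same core in both reactions: a methyl ketone with C8 as its carbonyl carbon and O1 as its oxygen, then C3 on C8, then a double bond from C3 to C5, and C5 carries the ester oxygen O7. O7 is bonded to C4, the carbonyl carbon of the ester, so each reactant is an enol ester with the ketone oxygen O1 free at the other end of the chain.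

The bond changes are shared too. O1-C4 forms and O7-C4 breaks, which hands the acyl group from O7 to O1, and C4 keeps its own carbonyl oxygen. Along the chain, C8-C3 rises to a double bond, C5-O7 rises to a double bond, O1-C8 drops to a single bond and C3-C5 drops to a single bond.

The one thing that differs is the group on C4, so it sits directly on the atom that gains one bond to oxygen and loses another. In the 4-acetylphenyl member that group is a benzene ring joined to C4 through a ring carbon, with an acetyl group para to C4. In the acetoxymethyl member it is a methylene carbon joined to C4, and this methylene carbon carries the oxygen of an acetate ester.

Each product is again an enol ester and an isomer of its reactant, with C4 on O1, the methyl group still on C8, and C5 and O7 now an aldehyde group.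

Both kinds of energy are computed on one set of geometries, optimised at B3LYP-D3(BJ)/def2-SVP, with the harmonic frequencies from there; at 1.0 kcal/mol or less a gap counts as too close to call; the barriers are given at B3LYP-D3(BJ)/def2-SVP, in the gas phase, all of them; the zero of both barriers is the reactant at its lowest located minimum; a zero-point-corrected energy holds the electronic energy and the zero-point energy of the harmonic vibrations.

The barriers in electronic energy are 18.9 kcal/mol for the 4-acetylphenyl member and 17.5 kcal/mol for the acetoxymethyl member: the two lie 1.4 kcal/mol apart, and the acetoxymethyl member has the lower barrier.

In the zero-point-corrected energy the calculation gives 17.9 kcal/mol for the 4-acetylphenyl member and 16.5 kcal/mol for the acetoxymethyl member; the gap is 1.4 kcal/mol, and the lower barrier is the acetoxymethyl member's.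

The 4-acetylphenyl member's barrier moves by -1.0 kcal/mol from electronic energy to the zero-point-corrected energy, the acetoxymethyl member's by -1.0 kcal/mol: taken as the acetoxymethyl member's barrier less the 4-acetylphenyl member's, the gap is -1.4 kcal/mol before the change and after, the same to the tenth.

With 311 pairs of 235 reactions of this class counted, by size, the median move is 0.6 kcal/mol for a barrier and 0.2 kcal/mol for a gap, and eight gaps of ten move by 0.3 kcal/mol or less; 175 of the pairs have a gap that is called in electronic energy: in the zero-point-corrected energy the order is kept in 168 of these, turned round in none and too close to call in 7; this pair is one of those counted.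

With a further pair of the class in view, what the gap is in electronic energy serves as the estimate in the zero-point-corrected energy, and eight of ten stay within 0.3 kcal/mol of that; a barrier by itself moves by 0.6 kcal/mol in the median, at least twice as far as a gap (0.2 kcal/mol); what is counted is what the change of the kind of energy does to a pair's gap, not the error of the harmonic treatment.

Here the gap moves by 0.0 kcal/mol, which is within the allowance of 0.3 kcal/mol; the pair's order holds: the acetoxymethyl member has the lower barrier in electronic energy and in the zero-point-corrected energy.

How often such an estimate holds was counted on some computed cases of the class; for further cases it may hold less often.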